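What can be read off the drawing before any energy is asked for? The reactant `C[O:8][C:5](=O)[NH:1][N:7]=O` carries a methoxy group on the carbonyl carbon C5. The same carbon is bonded to N1, which bears one hydrogen and the nitroso group, whose nitrogen is N7. The products are `C[O:8][N:7]=O` and `O=[C:5]=[NH:1]`. The methoxy oxygen O8 must therefore change partners. O8-N7 forms, while N1-N7 breaks and C5-O8 breaks. The four reacting atoms O8, C5, N1 and N7 make up a ring of four atoms at the transition state.

What would somebody say who had only these drawings? The forecaster reasoned that cutting the ester carbon-oxygen bond is the costly event and must be helped by the growing bond to the nitroso nitrogen. It therefore expected C5-O8 to stretch ahead of N1-N7. The forecaster thought that the nitrogen-nitrogen bond has partial double-bond character and would let go only at the end. The forecaster judged the bond made and the bonds lost to be heteroatom single bonds of like strength (mistakenly, as C5-O8 is much stronger than either N1-N7 or O8-N7), and it judged the products to be no great gain over the reactant, so on that view the transition state should sit midway. It expected a single saddle crossed in one continuous stage. For the height, the forecaster argued from the four-membered ring and the lost ester conjugation.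

A sceptic needs conventions before numbers. On the energies, what follows is electronic energy at B3LYP-D3(BJ)/def2-SVP in the gas phase wherever nothing else is named, with each barrier counted from the minimum at the reactant end of the path. On the bonds, by bond order is meant the Wiberg bond order in the IAO basis.

Where do the three bonds stand at the reactant end of the stretch, and what has been paid there? In the calculation, at 1% of the stretch of the path in which the bonds change the electronic energy at B3LYP-D3(BJ)/def2-SVP in the gas phase is 10.9 kcal/mol above the minimum at the reactant end of the path, with O8-N7 at 2.71 Å (bond order 0.00), N1-N7 at 1.45 Å (1.02), C5-O8 at 1.34 Å (1.07).

How high is the top of the path? The climb comes out as a 45.9 kcal/mol barrier in electronic energy above the minimum at the reactant end of the path at B3LYP-D3(BJ)/def2-SVP in the gas phase. A second level on the same geometries yields a 47.6 kcal/mol barrier in electronic energy above the minimum at the reactant end of the path at ωB97M-V/def2-TZVP//B3LYP-D3(BJ)/def2-SVP in the gas phase. On the height, then: the blind forecast of 35.0 kcal/mol for the barrier in electronic energy above the minimum at the reactant end of the path at B3LYP-D3(BJ)/def2-SVP in the gas phase was 10.9 kcal/mol too low.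

Where on the stretch does this top lie? By the computed path, the transition state lies at 76% of the stretch of the path in which the bonds change. The blind forecast that the transition state would be central does not hold: judged by how far the bond changes have come, the transition state is late.

Which bond moves ahead of which? The sequence that the calculation does settle concerns the two bonds at N7: along the path N1-N7 changes before O8-N7. As for the two breaking bonds, the blind forecast that C5-O8 would change before N1-N7 along the path stays open: the calculation does not settle it.

Is the crossing one continuous event? Concerning the form of the path, the forecast that the path would run in one stage does not hold: the path runs in two stages through a single transition state, with no minimum between them.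

What remains to be checked is the product end, where the ring atoms have separated into two fragments. There, at 99% of the stretch of the path in which the bonds change the electronic energy at B3LYP-D3(BJ)/def2-SVP in the gas phase is 29.8 kcal/mol above the minimum at the reactant end of the path, with O8-N7 at 1.49 Å (bond order 0.93), N1-N7 at 2.58 Å (0.01), C5-O8 at 2.43 Å (0.03).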